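The left side of the reaction has two molecules. In `[F:8][C:9][Cl:5]` the carbon C9 has only two neighbours, F8 and Cl5, and carries no hydrogen. In `CC(C)(C)[SiH3:7]` the silicon Si7 has four neighbours: the central carbon of a tert-butyl group and three hydrogens, of which one is named H7. The tert-butyl group sits on Si7, the atom that also holds H7. The whole step as drawn is `[F:8][C:9][Cl:5].CC(C)(C)[SiH3:7]>>CC(C)(C)[SiH2:7][C@@H:9]([F:8])[Cl:5]`. The step drawn here, read from left to right, is an insertion of a singlet carbene into the Si-H bond of a hydrosilane.

Comparing the two sides names the bonds that change. C9-Si7 forms, C9-H7 forms, and Si7-H7 breaks. So H7 leaves the silicon for C9, and both new bonds meet at that one carbon. F8-C9 and C9-Cl5 are drawn single on both sides. In `CC(C)(C)[SiH2:7][C@@H:9]([F:8])[Cl:5]` the carbon C9 has four neighbours, namely F8, Cl5, the former H7 and Si7, and Si7 still holds the tert-butyl group and two hydrogens. C9 is a stereocentre in the drawn product, with four different groups.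

To follow these bonds along the path, two conventions are needed. The setting, unless another is named: electronic energy, B3LYP-D3(BJ)/def2-SVP, the gas phase, with a barrier measured from the complex of the two partners. For the bonds, bond orders are Wiberg bond orders in the IAO basis and charges are IAO charges.

The atoms to look at are C9, Si7 and H7, the three that share the changing bonds: 24% into the stretch of the path in which the bonds change, the electronic energy at B3LYP-D3(BJ)/def2-SVP in the gas phase stands at 3.6 kcal/mol above the complex of the two partners; C9-Si7 is 2.71 Å long (bond order 0.13), C9-H7 is 2.23 Å long (0.08), Si7-H7 is 1.50 Å long (0.87).

Where does the transition state lie? The transition state is reached at 64% of the stretch of the path in which the bonds change. How high does it stand? In the calculation, the climb comes out as a 6.7 kcal/mol barrier at B3LYP-D3(BJ)/def2-SVP in the gas phase, in electronic energy, above the complex of the two partners. Beside it stands an 8.0 kcal/mol barrier at ωB97M-V/def2-TZVP//B3LYP-D3(BJ)/def2-SVP in the gas phase, in electronic energy, above the complex of the two partners.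

How far have the three bonds C9-Si7, C9-H7 and Si7-H7 changed at that point, taken as a group? At the transition state the three forming and breaking bonds stand, on average, at 36% of their change in bond order; under 40% counts as early and over 60% as late, so it is early; the per cent of the stretch measures something else, the place on the way. The path has a single stage.

Then the atoms to read are once more C9, Si7 and H7: 98% into the stretch of the path in which the bonds change, the electronic energy at B3LYP-D3(BJ)/def2-SVP in the gas phase stands at 29.1 kcal/mol below the complex of the two partners; C9-Si7 is 1.98 Å long (bond order 0.78), C9-H7 is 1.12 Å long (0.90), Si7-H7 is 2.05 Å long (0.04).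

At 98% of that stretch the path is not yet at its end: the energy there lies 39.3 kcal/mol above the minimum at the product end of the path. The calculation gives a -68.4 kcal/mol reaction energy at B3LYP-D3(BJ)/def2-SVP in the gas phase, in electronic energy, between the minima at the two ends of the path.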